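Start with what the drawing shows. The diene `[CH2:4]=[CH:7]/[CH:2]=[CH:8]/OC` carries a methoxy group on C8, one of its two ends, and its other end, C4, is a plain methylene. The alkene `C/[CH:6]=[CH:5]/C#N` carries a methyl group on C6 and a cyano group on C5. The second member swaps that alkene for `C/[CH:6]=[CH:5]/C=O`, with a formyl group on C5 and the same methyl group on C6. The diene stays as it is. C5 is an atom that gains a bond, and the one change in the pair sits right on it. The new bonds are C4-C5 and C8-C6. C7-C2 rises to a double bond in the new ring, while C4-C7, C2-C8 and C5-C6 each drop to a single bond.

From the structures one would expect the formyl group to pull the empty orbital of the alkene down strongly. The forecaster thought the triple bond of the cyano group would lower that orbital less effectively and polarize C5 less. The forecaster judged that the frontier gap and the polarization would both favour the formyl member. The forecaster expected that member to have the lower barrier, and it guessed a size for the gap as well.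

What follows is electronic energy at ωB97M-V/def2-TZVP on geometries from B3LYP-D3(BJ)/def2-SVP in the gas phase wherever nothing else is named, with each barrier counted from the separated molecules. The blind forecast that the formyl member would have the lower barrier holds: the barrier in electronic energy above the separated molecules at ωB97M-V/def2-TZVP//B3LYP-D3(BJ)/def2-SVP in the gas phase for the cyano member, 21.8 kcal/mol, is higher than that for the formyl member, 20.1 kcal/mol. As for the size of the gap, the blind forecast of 3.0 kcal/mol for the gap by which the formyl member would lie below the other, both barriers taken in electronic energy above the separated molecules at ωB97M-V/def2-TZVP//B3LYP-D3(BJ)/def2-SVP in the gas phase, came out 1.3 kcal/mol too large, which counts as a hit. Going from the formyl group to the cyano group on C5, the barrier in electronic energy above the separated molecules at ωB97M-V/def2-TZVP//B3LYP-D3(BJ)/def2-SVP in the gas phase of the cyano member lies 1.7 kcal/mol above that of the formyl member.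

Now the two transition states, where the reacting atoms of each member form a ring of six atoms on an exo path. The group sits on C5. The bond to ask about next is C4-C5. In the optimised structures, C4-C5 at the transition state of the cyano member, 2.28 Å, is shorter than that bond at the transition state of the formyl member, 2.34 Å. The other new bond joins the carbon bearing the methoxy group to the carbon bearing the methyl group. C8-C6 at the transition state of the cyano member, 2.18 Å, is longer than that bond at the transition state of the formyl member, 2.10 Å. Within the formyl member, C8-C6 at the transition state of the formyl member, 2.10 Å, is shorter than C4-C5, 2.34 Å. Within the cyano member, C8-C6 at the transition state of the cyano member, 2.18 Å, is shorter than C4-C5, 2.28 Å.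

Bond orders come next. By bond order is meant the Wiberg bond order in the IAO basis, at B3LYP-D3(BJ)/def2-SVP. How far have the two forming bonds come by this point? The mean share of their change in bond order that the two forming bonds have made at the transition state of the formyl member, 38%, and that at the transition state of the cyano member, 38%, are about the same. The transition state is early in both members. How evenly do they share the change? The synchronicity at the transition state of the cyano member, 0.95, is larger than that at the transition state of the formyl member, 0.85.

The step ends in a six-membered ring, `CO[C@@H]1C=CC[C@@H](C#N)[C@@H]1C` from the cyano alkene and `CO[C@@H]1C=CC[C@@H](C=O)[C@@H]1C` from the formyl alkene. For that end point, the reaction energy in electronic energy between the separate, relaxed molecules of the two sides at ωB97M-V/def2-TZVP//B3LYP-D3(BJ)/def2-SVP in the gas phase for the cyano member, -40.9 kcal/mol, is lower than that for the formyl member, -37.3 kcal/mol. Back at the barriers, the geometry's own method has its pair as well: the barrier in electronic energy above the separated molecules at B3LYP-D3(BJ)/def2-SVP in the gas phase for the formyl member, 13.6 kcal/mol, is lower than that for the cyano member, 16.0 kcal/mol.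

Which distance at the transition state goes along with the barrier here?

In this pair the lower barrier in electronic energy above the separated molecules at ωB97M-V/def2-TZVP//B3LYP-D3(BJ)/def2-SVP in the gas phase goes with the shorter C8-C6 distance at the transition state.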